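`Nc1c[n:6][nH:5][cH:8]1`

Question: for the shift of H8 from C8 to N5 in `Nc1c[n:6][nH:5][cH:8]1`, giving `NC1=[C-:8][NH2+:5][N:6]=C1`, what would a reader of the bare structures forecast for the barrier and the transition state, and what does the calculation give?

The forecaster could see the two drawn structures, the list of bonds that change, the method and the medium. It could see no energy, no length and no bond order from the calculation. The drawings themselves say this. The reactant is a five-membered ring with two adjacent nitrogen atoms, N5 and N6, and an amino group on a ring carbon. C8 is a ring carbon joined to N5 and it carries H8. N5 already carries a hydrogen of its own. In the step the C8-H8 bond breaks and the N5-H8 bond forms. In the product N5 holds two hydrogens and a formal positive charge, and C8 holds a formal negative charge. The reacting atoms C8, H8 and N5 make a ring of three atoms at the transition state.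

The forecaster reasoned that the product would give up the cyclic stabilisation of the reactant ring and would separate charge. It expected the product to lie high above the reactant, and it inferred that the saddle point should look like the product. The forecaster pictured H8 bridging C8 and N5 at an acute angle with poor overlap, and it judged that such a passage should be costly. The forecaster thought that the amino group could steady the positive charge somewhat and that N6 might help to spread the negative charge. It held that neither effect would alter the outcome in kind. For the geometry the forecaster expected the carbon-hydrogen bond to be stretched considerably, and it expected the nitrogen-hydrogen bond to be short already but still above its final length.

Now the calculation, beginning with the geometry. The starting structure has C8-H8 measuring 1.09 Å at the reactant end of the path. The saddle point shows N5-H8 at 1.17 Å and C8-H8 at 1.44 Å at the transition state. The finished bond appears as N5-H8 measuring 1.03 Å at the product end of the path.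

How far have the bonds changed at that point? A word on definitions: the charges are IAO charges and the bond orders are of Wiberg's kind, in the IAO basis, at B3LYP-D3(BJ)/def2-SVP. The calculation gives N5-H8 with a bond order of 0.54 at the transition state and C8-H8 with a bond order of 0.32. On this scale N5-H8 has covered 62% of the way to its product bond order, and C8-H8 has covered 66% of the way to its product bond order. Accordingly C8-H8 and N5-H8 are about equally far along at the transition state, with a synchronicity of 0.96 at the transition state. As an average, the two forming and breaking bonds have made 64% of their change in bond order on average at the transition state. As for the course of the path, along the path the bonds change in one stage. The bond between the two ring nitrogens is drawn single on both sides; the calculation gives N5-N6 with a bond order of 1.12 at the transition state.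

Where does the charge sit? The calculation starts from H8 with a charge of 0.14 e at the reactant end of the path, C8 with a charge of -0.16 e and N5 with a charge of -0.10 e. The saddle point has H8 with a charge of 0.29 e at the transition state, C8 with a charge of -0.37 e and N5 with a charge of -0.12 e.

The energies come next, and their convention is fixed once: unless something else is named, an energy here is an electronic energy at M06-2X/def2-TZVP on geometries from B3LYP-D3(BJ)/def2-SVP in the gas phase, and a barrier is counted from the minimum at the reactant end of the path. For the climb the calculation gives a barrier of 84.9 kcal/mol in electronic energy above the minimum at the reactant end of the path at M06-2X/def2-TZVP//B3LYP-D3(BJ)/def2-SVP in the gas phase. For the whole step it gives a reaction energy of 69.4 kcal/mol in electronic energy between the minima at the two ends of the path at M06-2X/def2-TZVP//B3LYP-D3(BJ)/def2-SVP in the gas phase.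

The verdicts follow, guess by guess. On the place of the saddle point along the path: the blind forecast that the transition state would be late holds: the saddle point is late. On the forming bond: the blind forecast of 1.30 Å for N5-H8 at the transition state came out 0.13 Å too long, which counts as a hit. On the breaking bond: the forecast of 1.38 Å for C8-H8 came out 0.06 Å too short, which counts as a hit. On the height of the climb: the blind forecast of 72.0 kcal/mol for the barrier in electronic energy above the minimum at the reactant end of the path at M06-2X/def2-TZVP//B3LYP-D3(BJ)/def2-SVP in the gas phase came out 12.9 kcal/mol too low.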